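Start with the ring in which the bonds change, in the step `C/[C:2](C(=O)C(F)(F)F)=[S+:7]\[O-:5].C[C:8]#[C:3]Br>>C[C@@:2]1(C(=O)C(F)(F)F)[S:7][O:5][C:3](Br)=[C:8]1C`: at the saddle point the reacting atoms C2, S7, O5, C3 and C8 form a ring of five atoms. As drawn, from left to right, this step is a 1,3-dipolar cycloaddition of a sulfine (a thiocarbonyl oxide) to an alkyne. This sulfine has two forms, and this step starts from the one with the larger group on carbon across from the oxygen; its barrier and reaction energy count from that form alone.

Reading the drawing: on the left, C2 carries a methyl group and a carbonyl group bearing the trifluoromethyl group, and it is double-bonded to S7, which holds O5. The alkyne partner has a methyl group on C8 and bromine on C3. Across the arrow, two bonds form, C2-C8 and O5-C3. C2-S7 drops to a single bond. The triple bond C8-C3 is drawn as a double bond in the product. The saddle point is s-cis: the non-reacting carbonyl group on C2 has its oxygen on the same side of its bond to C2 as the double bond C2-S7.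

The saddle point and the minima on both sides were optimised at B3LYP-D3(BJ)/def2-SVP in gas phase; every other level here is a single point on those geometries. Open for now: how high is the barrier of this step, what is its reaction energy, and how far do those two numbers differ from level to level?

For the energies: unless the sentence names something else, read every energy as electronic energy at B3LYP-D3(BJ)/def2-SVP in the gas phase and every barrier as measured from the separated molecules. The calculation gives a barrier that comes to 16.7 kcal/mol in electronic energy above the separated molecules at B3LYP-D3(BJ)/def2-SVP in the gas phase. The step comes with a -60.6 kcal/mol reaction energy in electronic energy between the separate, relaxed molecules of the two sides at B3LYP-D3(BJ)/def2-SVP in the gas phase.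

Now the single points, on the same structures each time. The first one yields a barrier that comes to 26.2 kcal/mol in electronic energy above the separated molecules at B3LYP/6-31G(d)//B3LYP-D3(BJ)/def2-SVP in the gas phase. Its counterpart for the whole step is a -50.3 kcal/mol reaction energy in electronic energy between the separate, relaxed molecules of the two sides at B3LYP/6-31G(d)//B3LYP-D3(BJ)/def2-SVP in the gas phase. Going from B3LYP-D3(BJ)/def2-SVP to B3LYP/6-31G(d)//B3LYP-D3(BJ)/def2-SVP, in electronic energy in the gas phase, raises the barrier, counted from the separated molecules, by 9.5 kcal/mol.

Three levels remain, and they share one basis set while differing in functional. The next single point returns a barrier that comes to 23.8 kcal/mol in electronic energy above the separated molecules at PBE0-D3(BJ)/def2-TZVP//B3LYP-D3(BJ)/def2-SVP in the gas phase. For the two ends of the step it has a -52.3 kcal/mol reaction energy in electronic energy between the separate, relaxed molecules of the two sides at PBE0-D3(BJ)/def2-TZVP//B3LYP-D3(BJ)/def2-SVP in the gas phase. Going from B3LYP-D3(BJ)/def2-SVP to PBE0-D3(BJ)/def2-TZVP//B3LYP-D3(BJ)/def2-SVP, in electronic energy in the gas phase, raises the barrier, counted from the separated molecules, by 7.1 kcal/mol.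

Next in line stands a barrier that comes to 28.0 kcal/mol in electronic energy above the separated molecules at M06-2X/def2-TZVP//B3LYP-D3(BJ)/def2-SVP in the gas phase. Beside it goes a -51.0 kcal/mol reaction energy in electronic energy between the separate, relaxed molecules of the two sides at M06-2X/def2-TZVP//B3LYP-D3(BJ)/def2-SVP in the gas phase. Going from B3LYP-D3(BJ)/def2-SVP to M06-2X/def2-TZVP//B3LYP-D3(BJ)/def2-SVP, in electronic energy in the gas phase, raises the barrier, counted from the separated molecules, by 11.3 kcal/mol.

The last single point brings a barrier that comes to 26.9 kcal/mol in electronic energy above the separated molecules at ωB97M-V/def2-TZVP//B3LYP-D3(BJ)/def2-SVP in the gas phase. With it comes a -52.7 kcal/mol reaction energy in electronic energy between the separate, relaxed molecules of the two sides at ωB97M-V/def2-TZVP//B3LYP-D3(BJ)/def2-SVP in the gas phase. Going from B3LYP-D3(BJ)/def2-SVP to ωB97M-V/def2-TZVP//B3LYP-D3(BJ)/def2-SVP, in electronic energy in the gas phase, raises the barrier, counted from the separated molecules, by 10.2 kcal/mol.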